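`c1cc[n:3][c:1](-[c:8]2[n:4](nc[cH:5]2)[CH:2](C)C)[c:9]1[CH2:10][O:6]c1cnc(cc1C=O)OC(F)F`

I read the drawing and go straight to the moving bond, C8-C1. `c1cc[n:3][c:1](-[c:8]2[n:4](nc[cH:5]2)[CH:2](C)C)[c:9]1[CH2:10][O:6]c1cnc(cc1C=O)OC(F)F` Next to the axis, C9 bears a methylene carbon, N3 is bare, N4 bears a branched alkyl carbon and C5 bears a hydrogen. C8 belongs to a five-membered pyrazole ring. N4 of that ring carries an isopropyl group, and H2 sits on the central carbon of that group. C1 belongs to a six-membered pyridine ring. C9-C10 starts an ether arm: C10 carries H10 and its partner, and O6 leads on to another pyridine ring, which holds an aldehyde and a difluoromethoxy group. What happens here is a rotation around the bond linking two aromatic rings, by way of the flat form. Going through the plane brings N4 past N3 and C5 past C9. The coordinates and energies come from a neural network potential named OrbMol v2.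

The forecaster, given only the drawing and the motion, saw bulky paired with small on each edge of the flat form: the isopropyl group faced the lone pair of N3, and H5 faced the methylene at C10. That passage looked the easier one, since the other would have pressed the isopropyl group against the ether arm. The flat form still seemed strained, with the isopropyl framework crowding N3 even if H2 turned inward for a mild attraction, and with the lone pair of N3 repelling the electrons of the pyrazole nitrogen. H5 met H10 and its partner, and the forecaster let O6 swing out of the plane for relief, while the wide exterior angles of the five-membered ring splayed the substituents apart and softened each contact. At the start the rings were pictured as strongly twisted, the neighbouring contacts outweighing weak conjugation. The barrier was then added up from the contacts on each edge, trimmed by the conjugation and relaxation regained in the flat form.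

Now I read the calculated geometries, point by point. The twist of one ring against the other reads 7° at the saddle point, against about 55° in the first minimum and about 70° in the second minimum. I compare that with the forecast. For the twist at the start the guess, 55°, equals what was computed. Then I walk around the rim of the molecule, contact by contact. At the transition state, where N4 meets N3, H2···N3 is down to 2.23 Å. On the edge where C5 faces C9, the closest contact at the transition state is H5···H10 at 1.94 Å. Next I check the skeleton around the moving bond. At the transition state the angle N4-C8-C1 comes to 125°; it is 123° in the first minimum and 124° in the second minimum. C8-C1 stays at 1.48 Å throughout. The potential imitates ωB97M-V in def2-TZVPD. I follow the ether arm out from the pyridine ring. The dihedral angle C1-C9-C10-O6 is 178° at the saddle. O6 lies almost in the ring plane there, so the guess that it would swing out of the plane does not hold. C9-C10 turns as well on the way. Last come the energies. Gas-phase electronic energy is meant, counted from the starting minimum. I count a climb of 8.1 kcal/mol to the saddle point. One starting conformer underlies the barrier. The forecast faces its test here. For the barrier the forecast was 7.0 kcal/mol, 1.1 kcal/mol too low. The end lies 2.7 kcal/mol above the start, and I note 5.4 kcal/mol for the reverse step. I finish my notes here. The passage with N4 facing C9 was not computed.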